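What sits on the reacting atoms in `c1(ccncc1)N(CCC)n1c(ccc1)/[CH:2]=[N:7]/c1ccc(cc1)F.[C:5](=O)([OH:1])[C@H]1[N:10](CCC1)[C:11]1CCCC[CH:8]=1>>C1[C@H:8]([C@@H:2]([NH:7]c2ccc(cc2)F)c2n(N(CCC)c3ccncc3)ccc2)/[C:11](=[N+:10]2\[C@H]([C:5]([O-:1])=O)CCC2)CCC1`? In the substrate, C2 carries one hydrogen and a pyrrole ring and is double-bonded to N7, and N7 carries a fluorophenyl ring. The pyrrole nitrogen bears a further nitrogen with a propyl group and a pyridine ring. In the cyclohexanone proline enamine, C8 is a carbon of the six-membered ring, double-bonded to C11. C11 bears N10 of the five-membered ring, and the ring carbon next to N10 carries the carboxylic acid group, with C5, O1 and H1.

Which bonds change across the arrow? C2-C8 forms, N7-H1 forms and H1-O1 breaks. C2-N7 and C11-C8 drop to single bonds, and N10-C11 rises to a double bond. In the product, N10 bears a plus charge and O1 a minus charge.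

The change drawn is an addition of a proline enamine to an imine.

How high is the saddle point of this step, and which number is meant by its barrier?

For all that comes next, energies are gas-phase electronic energy, counted from the separated molecules, if nothing else is said. Both geometries and energies were taken from a neural network potential, OrbMol v2. The climb to the saddle point comes out as a 7.3 kcal/mol barrier in electronic energy above the isolated molecules. The path began from one starting conformer.

What does the kind of energy do to this number? The treatment of low modes after Grimme gives each vibration an entropy between that of a harmonic oscillator and that of a free rotor, closer to the rotor the softer the vibration, while zero-point energy and enthalpy stay harmonic. Free energy (low modes after Grimme, 298 K, 1 atm) in place of electronic energy raises the barrier measured from the separate molecules by 18.5 kcal/mol. The calculation then has a 25.8 kcal/mol barrier in free energy above the separate molecules.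

From where is the barrier counted? Two molecules apart are one choice, and the same two molecules held together are the other.

Counting from the complex of both partners instead of the separated molecules adds 15.7 kcal/mol to the electronic barrier. The saddle point stands at a 23.0 kcal/mol barrier in electronic energy above the complex of both partners. Beside it stands a 25.3 kcal/mol barrier in free energy above the complex of the two partners.

Where does the step lead?

This step has a reaction energy of 8.8 kcal/mol in electronic energy from one end of the path to the other (the zero here is the complex, not the isolated molecules). The potential was trained to match ωB97M-V in def2-TZVPD. One shift fitted to DFT on similar steps lowered the energy of the saddle point by three tenths of a kcal/mol.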